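Notes to self on a four-centre exchange, forecast against calculation. The forecaster saw the drawn structures, the list of bonds that change, and the question asked. It saw no geometry, no bond order and no energy.

The reaction as drawn is `C=[CH:3][CH2:8][CH:9](O)[N:6](C)C>>C=[CH:3][N:6](C)C.O[CH:9]=[CH2:8]`. The reactant `C=[CH:3][CH2:8][CH:9](O)[N:6](C)C` carries the hydroxyl group and the dimethylamino nitrogen N6 on C9. C9 is bonded to the methylene C8, and C8 is bonded to the vinylic carbon C3. The products are `C=[CH:3][N:6](C)C` and `[CH2:8]=[CH:9]O`. Reading one side against the other: N6-C3 forms, C8-C3 breaks, N6-C9 breaks, and C9-C8 rises to a double bond. The reacting atoms C3, C8, C9 and N6 form a ring of four atoms at the transition state.

Now the reasoning from the structures alone. The forecaster reasoned that an exchange between closed-shell sigma bonds has poor orbital overlap and should be very costly. It thought that several features would bring the cost down. The lone pair on N6 could reach for C3 while nitrogen bridges the two carbons in an ammonium-like way. The hydroxyl group on C9 was expected to stabilise positive charge growing there, which should let N6-C9 stretch readily. The forecaster argued that the pi system at C3 could take up electron density, and that a vinyl group should shift more easily than an alkyl group. Against this, it judged that breaking the bond between a saturated and a vinylic carbon would be expensive, so the guessed barrier stayed at the low side of its range for such exchanges. For the geometry, both breaking bonds were expected to be markedly elongated, with N6-C9 guessed as the longer of the two and C8-C3 expected to stretch while nitrogen binds to C3. The forecaster concluded that such stretched bonds in an energetically unfavourable reaction should place the transition state towards the product side.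

Bond orders (Wiberg, IAO basis) and IAO charges are ours, at B3LYP-D3(BJ)/def2-SVP on the geometries of the RGD1 data set. The saddle point and the energies are that set's own: electronic energies at B3LYP-D3/TZVP in the gas phase, each side as the set optimised it, each molecule on its own. The set assigned the saddle point to this reaction with a trained classifier, and it reports no path followed from it at a DFT level.

Geometry comes before energy in these notes. The optimised saddle point has N6-C3 measuring 1.55 Å at the transition state. The carbon-carbon bond that breaks comes next, with C8-C3 measuring 2.06 Å. For that distance, the forecast of 1.90 Å for C8-C3 came out 0.16 Å too short. The bond from nitrogen to the carbon bearing the hydroxyl group shows N6-C9 measuring 1.59 Å. The forecast of 2.20 Å for N6-C9 came out 0.61 Å too long.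

The bond orders describe the same picture. In the four-membered ring I find a bond order of 0.84 for N6-C3 and a bond order of 1.09 for C9-C8. For the two bonds that break, the bond order of C8-C3 at the transition state, 0.48, is smaller than that of N6-C9, 0.79.

How far has each bond come at the saddle point? As shares of the change between reactant and product: N6-C3 stands at 72% of its change in bond order at the transition state, and C8-C3 stands at 54% of its change in bond order. For the third bond, N6-C9 stands at 22% of its change in bond order. The mean is worth writing down too: on average the three forming and breaking bonds stand at 49% of their change in bond order. Where the transition state sits: the blind forecast that the transition state would be late does not hold: this is a central transition state.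

Energies close the notes. Splitting the reactant into the two products has a reaction energy of 18.6 kcal/mol. The back reaction faces a reverse barrier of 56.3 kcal/mol above the separate products. In the forward direction the calculation gives a barrier above the reactant that comes to 74.9 kcal/mol. On this number, the blind forecast of 85.0 kcal/mol for the barrier came out 10.1 kcal/mol too high.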